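Let's begin with what the drawing alone tells you: `CC(C)(C)[C:8](=[O:2])[N-:6][N+:4]#[C:5]c1ccccc1F>>CC(C)(C)[c:8]1[o:2][c:5](-c2ccccc2F)[n:4][n:6]1`. Start at C8. This carbon carries the tert-butyl group and is double-bonded to O2, and N6 stands beside it with a formal negative charge. N6 is bonded to N4, which has a formal positive charge. N4 is triple-bonded to C5, and C5 carries a phenyl ring with a fluorine on the carbon next to the point of attachment.

What has to change? You can see that O2 must reach C5, and C5-O2 is the new bond in the drawing. Now count the ring of the product, and you get five atoms: O2, C5, N4, N6 and C8. Write that ring with localised bonds and you can read off the rest. C8-O2 drops to a single bond, N6-C8 rises to a double bond, and C5-N4 drops to a double bond.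

The step drawn here, read from left to right, is a ring closure of an N-acyl nitrile imine to a 1,3,4-oxadiazole.

Where do the geometries come from? The saddle point and the minima on both sides were optimised at B3LYP-D3(BJ)/def2-SVP, and each other level you meet today is a single point on those geometries. That leaves three open questions. How high is the barrier to closing C5-O2? How far does that number differ from level to level? What does the reaction energy come to at each level?

Here the level is B3LYP-D3(BJ)/def2-SVP in the gas phase, energies are told in electronic energy and a barrier is measured from the reactant at its lowest located minimum, save where something else is named.

Take the shifts now, beginning with a new basis set under the same functional. In electronic energy in the gas phase, the change from B3LYP-D3(BJ)/def2-SVP to B3LYP-D3(BJ)/def2-TZVP//B3LYP-D3(BJ)/def2-SVP moves the barrier, counted from the reactant at its lowest located minimum, by 0.2 kcal/mol: the two values count as about the same. Next, keep the basis set of the geometry's level and change the functional. In electronic energy in the gas phase, the change from B3LYP-D3(BJ)/def2-SVP to PBE0-D3(BJ)/def2-SVP//B3LYP-D3(BJ)/def2-SVP moves the barrier, counted from the reactant at its lowest located minimum, by 0.4 kcal/mol: the two values count as about the same. The third level differs in functional and basis set both. In electronic energy in the gas phase, the change from B3LYP-D3(BJ)/def2-SVP to ωB97X-D/def2-TZVP//B3LYP-D3(BJ)/def2-SVP moves the barrier, counted from the reactant at its lowest located minimum, by 0.4 kcal/mol: the two values count as about the same.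

And the barriers themselves? Closing the ring costs the reactant a 6.7 kcal/mol barrier in electronic energy above the reactant at its lowest located minimum at B3LYP-D3(BJ)/def2-SVP in the gas phase. With the new basis set, the calculation gives a 6.5 kcal/mol barrier in electronic energy above the reactant at its lowest located minimum at B3LYP-D3(BJ)/def2-TZVP//B3LYP-D3(BJ)/def2-SVP in the gas phase. With the new functional, the step has a 7.1 kcal/mol barrier in electronic energy above the reactant at its lowest located minimum at PBE0-D3(BJ)/def2-SVP//B3LYP-D3(BJ)/def2-SVP in the gas phase. With both changed, the saddle point carries a 7.1 kcal/mol barrier in electronic energy above the reactant at its lowest located minimum at ωB97X-D/def2-TZVP//B3LYP-D3(BJ)/def2-SVP in the gas phase.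

Now look at the two ends of the path, in the same order of levels. Going from the open chain to the ring, you start with a -31.5 kcal/mol reaction energy in electronic energy between the reactant and the product, each at its lowest located minimum at B3LYP-D3(BJ)/def2-SVP in the gas phase. Next comes a -31.0 kcal/mol reaction energy in electronic energy between the reactant and the product, each at its lowest located minimum at B3LYP-D3(BJ)/def2-TZVP//B3LYP-D3(BJ)/def2-SVP in the gas phase. The third entry is a -36.1 kcal/mol reaction energy in electronic energy between the reactant and the product, each at its lowest located minimum at PBE0-D3(BJ)/def2-SVP//B3LYP-D3(BJ)/def2-SVP in the gas phase. The fourth is a -37.8 kcal/mol reaction energy in electronic energy between the reactant and the product, each at its lowest located minimum at ωB97X-D/def2-TZVP//B3LYP-D3(BJ)/def2-SVP in the gas phase.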